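We begin with what the forecaster could see, and what not. It saw the structures, the bonds that change, the level and the medium, and none of the calculation's numbers. Here is the drawing on our board: `FC(F)(F)[C:3]([CH:6]=[CH2:5])=[CH2:2].CC(=O)OC[CH:1]=[O:8]>>CC(=O)OC[C@H:1]1[CH2:5][CH:6]=[C:3](C(F)(F)F)[CH2:2][O:8]1`. As drawn, from left to right, this step is a hetero-Diels-Alder reaction of a diene with a heterodienophile. Partner A is `[CH2:5]=[CH:6][C:3](=[CH2:2])C(F)(F)F`, which bears C2, C3, C5 and C6, and partner B is `CC(=O)OC[CH:1]=[O:8]`, which bears C1 and O8.

Let us read the drawing together. C5-C1 and C2-O8 are the two bonds that form, and they close a six-membered ring made of C1, C5, C6, C3, C2 and O8. In the product C6-C3 rises to a double bond. C5-C6 drops to a single bond, C3-C2 drops to a single bond, and C1-O8 drops to a single bond. The trifluoromethyl group stays on C3, and the acetoxymethyl group stays on C1.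

The forecaster reasoned that the trifluoromethyl group on C3 would lower the diene's orbitals. It argued that this would weaken the match with the carbonyl of partner B. It thought an aldehyde a poor dienophile to begin with. It expected a further cost from bringing two molecules into one compact cycle. These costs were expected to push the free-energy barrier up.

The forecaster reasoned that C1 would be the electrophilic end of the carbonyl and that O8 would be its nucleophilic end. It reasoned that C5, on the remote vinyl arm, would keep the larger share of nucleophilic character and would suit attack on C1. It expected C5-C1 to be the shorter contact at the transition state. It expected C2-O8 to stay somewhat longer, since oxygen would have to donate into a carbon made only modestly electrophilic. The forecaster pictured both forming bonds still stretched and the diene only partly flattened. That would put the transition state near the middle of the path.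

Now we go to the calculation, which follows the endo path, with the reacting atoms in a ring of six. The path has a single stage, and its saddle point has a single imaginary frequency of 530i cm-1.

We look at the carbon-carbon contact, where the optimised structure has C5-C1 measuring 2.07 Å at the transition state. The forecast of 2.05 Å for C5-C1 is 0.02 Å shorter than the calculated value and counts as a hit. Across the ring, the carbon-oxygen contact comes out as C2-O8 measuring 1.98 Å. The forecast of 2.25 Å for C2-O8 is 0.27 Å longer than the calculated value. The guess that C5-C1 would be the shorter of the two contacts does not hold. The path ends with C5-C1 measuring 1.53 Å at the product end of the path and C2-O8 measuring 1.41 Å.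

We turn to the bonding, and by bond order is meant the Wiberg bond order in the IAO basis, by charge the IAO charge, at B3LYP-D3(BJ)/def2-SVP. Along the carbon chain of partner A the saddle point has a bond order of 1.37 for C6-C3 at the transition state, a bond order of 1.44 for C5-C6 and a bond order of 1.43 for C3-C2. In partner B we read a bond order of 1.44 for C1-O8. How far have the two forming bonds come? C5-C1 has covered 44% of the way to its product bond order, and C2-O8 has covered 39% of the way to its product bond order. On average the two forming bonds stand at 41% of their change in bond order. As for the place of the saddle point along the path, the blind forecast that the transition state would be central holds: this is a central transition state.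

How much charge has moved between the partners? Partner A has given up 0.15 e of charge at the transition state, and partner B has taken up 0.15 e of charge at the transition state.

Now the energies. What follows is free energy (low modes after Grimme, 1 atm) at ωB97M-V/def2-TZVP on geometries from B3LYP-D3(BJ)/def2-SVP in the gas phase, with each barrier counted from the separated molecules, wherever nothing else is named. We split the saddle point into its two distorted partners, and the 24.7 kcal/mol of electronic energy to distort partner A, the 14.0 kcal/mol of electronic energy to distort partner B and the electronic interaction energy of -23.1 kcal/mol between them add up to the barrier of 15.6 kcal/mol in electronic energy above the separated molecules at B3LYP-D3(BJ)/def2-SVP in the gas phase. For the whole step the calculation has a reaction energy of -9.8 kcal/mol at ωB97M-V/def2-TZVP//B3LYP-D3(BJ)/def2-SVP in the gas phase, in free energy (low modes after Grimme, 1 atm), between the separate, relaxed molecules of the two sides. How high is the climb in free energy? The barrier in free energy (low modes after Grimme, 1 atm) above the separated molecules in the gas phase, always with the saddle point and the minima on both sides as optimised at B3LYP-D3(BJ)/def2-SVP, comes to 32.0 kcal/mol at B3LYP-D3(BJ)/def2-SVP, 39.2 kcal/mol at B3LYP/6-31G(d), 37.1 kcal/mol at M06-2X/6-311+G(d,p), 38.5 kcal/mol at M06-2X/def2-TZVP and 38.3 kcal/mol at ωB97M-V/def2-TZVP. The blind forecast of 33.0 kcal/mol for the barrier in free energy (low modes after Grimme, 1 atm) above the separated molecules at ωB97M-V/def2-TZVP//B3LYP-D3(BJ)/def2-SVP in the gas phase lies 5.3 kcal/mol under the calculated value.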